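`C[Si](C)(C)O[C:3](=[CH2:5])[N-:9][N+:2]#[C:8]C`

C8 carries a methyl group, C5 is a bare methylene end, and C3, the neighbour of C5, carries a trimethylsilyloxy group, in the step drawn as `C[Si](C)(C)O[C:3](=[CH2:5])[N-:9][N+:2]#[C:8]C>>C[Si](C)(C)O[C:3]1=[N:9][N:2]=[C:8](C)[CH2:5]1`. The step drawn here, read from left to right, is a 1,5-electrocyclisation of an N-vinyl nitrile imine. The reactant, `[CH2:5]=[C:3]([N-:9][N+:2]#[C:8]C)O[Si](C)(C)C`, is an open chain running from C5 to C8: C5 and C3 share a double bond, N9 bears a formal negative charge, N2 bears a formal positive charge, and N2 and C8 share a triple bond. The product, `C[C:8]1=[N:2][N:9]=[C:3](O[Si](C)(C)C)[CH2:5]1`, is a five-membered ring of three carbons and two nitrogens, and it carries no formal charge on any atom. One bond is new on the product side: C8-C5 forms between the two ends of the chain, so a ring closes. No bond breaks as drawn. C3-C5 drops to a single bond, N9-C3 rises to a double bond, and C8-N2 passes from a triple to a double bond. Both double bonds of the product lie in the ring, and each of them ends at a nitrogen; those two nitrogens are directly bonded to each other. C5 is the one ring atom with no double bond, and the trimethylsilyloxy group and the methyl group stand on the two ring carbons that flank it. The class is one in which one molecule becomes another; the level is B3LYP-D3(BJ)/def2-SVP in the gas phase, for geometries and harmonic frequencies too; a reaction energy here is the product side's energy less the reactant side's, taken between the reactant and the product, each at its lowest located minimum; 298.15 K, every species an ideal gas at 1 atm. This step has an electronic reaction energy of -43.8 kcal/mol; in free energy it stands at -39.4 kcal/mol: a correction of +4.4 kcal/mol. Of this correction +0.9 kcal/mol is zero-point energy and thermal enthalpy and +3.5 kcal/mol the entropy term. Taking every class together, over 14,077 computed steps in which one molecule becomes another, none larger than 26 non-hydrogen atoms, the corrections centre on a median of 0.0 kcal/mol, with four in five between -1.7 kcal/mol and +2.8 kcal/mol; so a step of no known class is estimated by its electronic reaction energy unchanged, with 2.8 kcal/mol as the margin. +3.5 kcal/mol is the median correction of 133 counted steps of this one class; four in five of them lie from +2.4 kcal/mol to +4.0 kcal/mol; the step told here stands over that range. Knowing the class sharpens the estimate: add 3.5 kcal/mol to the electronic reaction energy of a further step to reach the one in free energy, margin 1.1 kcal/mol (how far that range reaches from its median); what the margin covers is the correction's spread, not the error of a reaction energy. Worked on this step, the rule by the count of molecules keeps -43.8 kcal/mol; computed: -39.4 kcal/mol; 4.4 kcal/mol apart, outside the count's margin of 2.8 kcal/mol. With the class's median instead, -43.8 kcal/mol plus 3.5 kcal/mol makes -40.3 kcal/mol, 0.9 kcal/mol away from the computed -39.4 kcal/mol, inside the class's margin of 1.1 kcal/mol; on this step the class's rule is the closer of the two; since the class's margin is the longer side of the class's range, a step beyond the end nearer the median can still lie inside that margin. B3LYP-D3(BJ)/def2-SVP puts this step's electronic reaction energy too high: on the same geometries ωB97M-V/def2-TZVP gives -54.1 kcal/mol.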